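Student: Which bonds change in `[H]/[N:9]=[C:1](\C)[N:7](N)[C:2](=C)C>>C=[C:2](C)[NH:9]/[C:1](C)=[N:7]/N`, and how high is the barrier of this step?

Tutor: The bonds change in a ring of four reacting atoms at the saddle point, with two carbons, C1 and C2, and two nitrogens, N7 and N9. The class of this step gathers steps that start from one molecule, drawn from a public data set and recomputed at one level, in each of which, as here, a carbon-nitrogen bond forms, a carbon-nitrogen bond breaks, a carbon-nitrogen single bond becomes a double bond and a carbon-nitrogen double bond becomes a single bond. In the steps of one class the same bonds change and the same ones share an atom; the members have at most 9 non-hydrogen atoms.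

Start with the reactant, `[H]/[N:9]=[C:1](\C)[N:7](N)[C:2](=C)C`, one open-chain molecule. C1 carries a methyl group, a double bond to N9 and a single bond to N7. N9 carries one hydrogen. N7 has three single bonds, to C1, to C2 and to an amino group, and carries no hydrogen. C2 carries a methyl group and a double bond to a methylene end. The amino group and the two methyl groups stand outside the four reacting atoms. No atom in the drawing carries a formal charge.

Four bonds change in this step. C2-N9 forms, a new carbon-nitrogen bond, and N7-C2 breaks. N7-C1 rises to a double bond, and C1-N9 drops to a single bond. In the product, `C=[C:2](C)[NH:9]/[C:1](C)=[N:7]/N`, N9 bears C2 and its hydrogen and is singly bonded to C1, while N7 bears the amino group and a double bond to C1.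

One level throughout, B3LYP-D3(BJ)/def2-SVP, geometries and harmonic frequencies included; 298.15 K, an ideal gas at 1 atm; in this class one molecule passes through the saddle point; each barrier is taken from the minimum at the reactant end of the path. Zero-point energy, thermal enthalpy and entropy all change on the way up; the first two changes, and minus the temperature times the third, make the electronic barrier a free energy of activation. -1.7 kcal/mol: that is the correction of this step, whose barrier is 53.8 kcal/mol in electronic energy and 52.1 kcal/mol in free energy. 76 steps counted for the class: a median correction of -1.8 kcal/mol, four in five between -3.2 kcal/mol and -0.7 kcal/mol; this step's correction lies inside that range. On a further step of the class take 1.8 kcal/mol off the electronic barrier and keep a margin of 1.4 kcal/mol: that held in at least four of five counted steps. 53.8 kcal/mol less 1.8 kcal/mol leaves 52.0 kcal/mol; computed: 52.1 kcal/mol; the gap, 0.1 kcal/mol, lies inside the margin.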